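I start with what is drawn. One partner is carbon monoxide, `[C-:7]#[O+:9]`, with the formal negative charge on C7 and the formal positive charge on O9. The other is `[H]/N=[C:5](/C#N)[CH2:1]C`. Its C5 is the imine carbon. C5 carries a double bond to a nitrogen that bears one hydrogen, a cyano group, and the ethyl group through the methylene carbon C1. C1 itself holds a methyl group and two hydrogens.

The product is `[H]/N=[C:5](/C#N)[C:7](=[O:9])[CH2:1]C`. Here C7 sits between C5 and C1 and is drawn as a ketone carbon with O9 on it. I read the changes off the two drawings. C7-C5 forms. C1-C7 forms. C1-C5 breaks. Carbon monoxide is inserted into a carbon-carbon single bond. The reacting atoms C1, C5 and C7 make a ring of three atoms at the transition state.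

My questions are these. Do the three bonds change together or one after the other? Where on the path does the transition state lie? How high is the barrier?

I need conventions now. For the bonds, by bond order is meant the Wiberg bond order in the IAO basis, by charge the IAO charge. For the energies, unless something else is named, an energy here is an electronic energy at B3LYP-D3(BJ)/def2-SVP in the gas phase, and a barrier is counted from the complex of the two partners.

I walk the path from the reactant end. At my opening stop I look at the three sides of the triangle and ask how each stands. In the calculation, 25% into the stretch of the path in which the bonds change, the electronic energy at B3LYP-D3(BJ)/def2-SVP in the gas phase stands at 44.1 kcal/mol above the complex of the two partners; C1-C7 is 2.39 Å long (bond order 0.06), C7-C5 is 1.78 Å long (0.47), C1-C5 is 1.63 Å long (0.87).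

That stop raises the question of sequence. For the two bonds to the imine carbon, along the path C7-C5 changes before C1-C5. For the bond still to be placed, along the path C1-C7 lags behind C1-C5.

Next I ask where the top of the path is. On that, the transition state lies at 55% of the stretch of the path in which the bonds change. By the same count, judged by how far the bond changes have come, the transition state is late.

Now the product end. I look again at the three sides of the triangle. I want the distance from the methylene carbon to the carbonyl carbon, and the distance between the two atoms that were once joined. Computed, 97% into the stretch of the path in which the bonds change, the electronic energy at B3LYP-D3(BJ)/def2-SVP in the gas phase stands at 24.9 kcal/mol above the complex of the two partners; C1-C7 is 1.75 Å long (bond order 0.83), C7-C5 is 1.49 Å long (0.95), C1-C5 is 2.41 Å long (0.04).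

What remains is the height. The path's own top gives a barrier in electronic energy above the complex of the two partners at B3LYP-D3(BJ)/def2-SVP in the gas phase that comes to 71.5 kcal/mol. On the same geometries the second method yields a barrier in electronic energy above the complex of the two partners at ωB97M-V/def2-TZVP//B3LYP-D3(BJ)/def2-SVP in the gas phase that comes to 81.3 kcal/mol.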